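`CC(C)(C)[C:8]#[N+:5][CH2-:9].C1CC1[C:1]#[CH:3]>>CC(C)(C)[C:8]1=[N:5][CH2:9][CH:3]=[C:1]1C1CC1`

`CC(C)(C)[C:8]#[N+:5][CH2-:9].CCO[C:1]#[CH:3]>>CCO[C:1]1=[CH:3][CH2:9][N:5]=[C:8]1C(C)(C)C`

Read from left to right, both reactions drawn here are of one class: each is a 1,3-dipolar cycloaddition of a nitrile ylide to an alkyne.

Notes to self: one group on C1 of the alkyne is all that changes. The cyclopropyl member has a cyclopropyl ring there, bonded through one of its carbons; the ethoxy member has an ethoxy group, bonded through its oxygen. The other partner is the same molecule in both: a nitrile ylide with a tert-butyl group on C8, then N5 with the formal positive charge, then the methylene carbon C9 with the formal negative charge. The alkyne is terminal: C3 carries the hydrogen. Two bonds form in each member, C8-C1 and C9-C3, and no bond breaks as drawn. C1-C3 is triple in the alkyne and drawn double in the product. The link from N5 to the tert-butyl carbon is also triple on the left and double on the right. The changed group stands directly on an atom that takes on a new bond, C1 being one end of C8-C1. Each product is a neutral five-membered ring with one nitrogen. Its ring runs C8, N5, C9, C3, C1. There, C9 is a ring methylene, C3 keeps its hydrogen, and the tert-butyl group and the changed group stand on the neighbouring atoms C8 and C1.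

No structure is optimised anew in the solvent model: the geometries are the gas-phase ones; no lower barrier is named where the two lie within 1.0 kcal/mol; the kind of energy and the level stay the same throughout: electronic energy, at B3LYP-D3(BJ)/def2-SVP; for either member a barrier is the height above the separated molecules.

In the gas phase, the cyclopropyl member has a barrier of 5.8 kcal/mol and the ethoxy member one of 2.9 kcal/mol: the two lie 2.9 kcal/mol apart, and the ethoxy member has the lower barrier.

In a conductor-like polarizable continuum model of toluene the calculation gives 6.8 kcal/mol for the cyclopropyl member and 4.2 kcal/mol for the ethoxy member; the gap is 2.6 kcal/mol, and the lower barrier is the ethoxy member's.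

Going from the gas phase to the conductor-like model of toluene, the barrier of the cyclopropyl member moves by +1.0 kcal/mol, that of the ethoxy member by +1.3 kcal/mol; the ethoxy member's barrier less the cyclopropyl member's makes a gap of -2.9 kcal/mol before the change and of -2.6 kcal/mol after, a move of 0.3 kcal/mol.

With 242 pairs of 245 reactions of this class counted, by size, the median move is 1.0 kcal/mol for a barrier and 0.2 kcal/mol for a gap, and eight gaps of ten move by 0.5 kcal/mol or less; 167 of the pairs have a gap that is called in the gas phase: in the conductor-like model of toluene the order is kept in 159 of these, turned round in none and too close to call in 8; the class's count takes in this pair too.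

Should a further pair of this class come up, the gap in the gas phase stands for the gap in the conductor-like model of toluene, give or take 0.5 kcal/mol in eight cases of ten; a single barrier is another matter: its median move, 1.0 kcal/mol, is at least twice the gap's, 0.2 kcal/mol; what is counted is what the change of medium does to a pair's gap, not the error of the continuum model.

For this pair the gap's move is 0.3 kcal/mol: within the 0.5 kcal/mol that covers eight cases of ten; the pair's order holds: the ethoxy member has the lower barrier in the gas phase and in the conductor-like model of toluene.

How often such an estimate holds was counted on some computed cases of the class; for further cases it may hold less often.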